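`[H]/N=[C:9](\[C:5](=C)C)[CH2:8][CH:1]=O`

Picture the ring of four reacting atoms at the saddle point, C1, C5, C9 and C8, in this step: `[H]/N=[C:9](\[C:5](=C)C)[CH2:8][CH:1]=O>>N=[C:9]=[CH2:8].C=[C:5](C)[CH:1]=O`. What can you read off the structures? In the reactant, C9 carries the nitrogen and is bonded to both C5 and C8. C8 is a methylene group joined to C1, the carbon of the aldehyde group, and C5 holds a methyl group and a double bond to a methylene end.

Now go through the bonds. C5-C1 is the new bond. C8-C1 breaks, and C9-C5 breaks as well. C8-C9 rises to a double bond. So one molecule becomes two: the aldehyde carbon has changed partners from C8 to C5, and C9 keeps its nitrogen.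

The saddle point and the minima on both sides were optimised at B3LYP-D3(BJ)/def2-SVP in gas phase, and every other level you meet here is a single point on those geometries. How high is the barrier for this reorganisation? And how far does its number differ from level to level?

Energies are given in electronic energy at B3LYP-D3(BJ)/def2-SVP in the gas phase, unless something else is named, and a barrier is counted from the minimum at the reactant end of the path. The calculation gives a barrier in electronic energy above the minimum at the reactant end of the path at B3LYP-D3(BJ)/def2-SVP in the gas phase that comes to 81.8 kcal/mol. Three single points stand beside it. One returns a barrier in electronic energy above the minimum at the reactant end of the path at B3LYP/def2-SVP//B3LYP-D3(BJ)/def2-SVP in the gas phase that comes to 82.3 kcal/mol. Another returns a barrier in electronic energy above the minimum at the reactant end of the path at M06-2X/def2-TZVP//B3LYP-D3(BJ)/def2-SVP in the gas phase that comes to 83.5 kcal/mol. The third returns a barrier in electronic energy above the minimum at the reactant end of the path at ωB97M-V/def2-TZVP//B3LYP-D3(BJ)/def2-SVP in the gas phase that comes to 84.8 kcal/mol.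

What about the other end of the path? Here the calculation finds a 24.7 kcal/mol reaction energy in electronic energy between the minima at the two ends of the path at B3LYP-D3(BJ)/def2-SVP in the gas phase. Next to it you have a 23.7 kcal/mol reaction energy in electronic energy between the minima at the two ends of the path at B3LYP/def2-SVP//B3LYP-D3(BJ)/def2-SVP in the gas phase. The two remaining single points give a 24.5 kcal/mol reaction energy in electronic energy between the minima at the two ends of the path at M06-2X/def2-TZVP//B3LYP-D3(BJ)/def2-SVP in the gas phase and a 25.9 kcal/mol reaction energy in electronic energy between the minima at the two ends of the path at ωB97M-V/def2-TZVP//B3LYP-D3(BJ)/def2-SVP in the gas phase.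

Back to the barrier, then. What is the shift at each level? Take the levels in the same order as before. Set against B3LYP-D3(BJ)/def2-SVP, B3LYP/def2-SVP//B3LYP-D3(BJ)/def2-SVP moves the barrier, counted from the minimum at the reactant end of the path, by 0.5 kcal/mol, which counts as about the same, both in electronic energy in the gas phase. Now the second one. Set against B3LYP-D3(BJ)/def2-SVP, M06-2X/def2-TZVP//B3LYP-D3(BJ)/def2-SVP raises the barrier, counted from the minimum at the reactant end of the path, by 1.8 kcal/mol, both in electronic energy in the gas phase. And the third? Set against B3LYP-D3(BJ)/def2-SVP, ωB97M-V/def2-TZVP//B3LYP-D3(BJ)/def2-SVP raises the barrier, counted from the minimum at the reactant end of the path, by 3.0 kcal/mol, both in electronic energy in the gas phase.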